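Bonds to make and bonds to lose order, straight from `COC=[C:2]=[O:6].O=[C:5]=[CH:1]C(F)(F)F>>CO/C=[C:2]1/[O:6][C:5](=O)[C@H:1]1C(F)(F)F`: C1-C2 forms, C5-O6 forms, C1-C5 drops to a single bond, C2-O6 drops to a single bond.

The step drawn here, read from left to right, is a [2+2] cycloaddition of two ketenes to a 4-alkylidene beta-lactone (the diketene type).

Left side: `COC=[C:2]=[O:6]` is methoxyketene, with C2 as its central carbon and O6 as its oxygen. Its partner `O=[C:5]=[CH:1]C(F)(F)F` is trifluoromethylketene, with C5 as its central carbon and C1 as its end carbon. Right side: `CO/C=[C:2]1/[O:6][C:5](=O)[C@H:1]1C(F)(F)F` is a single molecule, and its ring has four members, three carbons and one oxygen. Each ketene puts two atoms into that ring: C1 and C5 come from trifluoromethylketene, C2 and O6 from methoxyketene. On the left, C1-C5 is the carbon-carbon double bond of trifluoromethylketene and C2-O6 is the carbon-oxygen double bond of methoxyketene. On the right, C5 is the lactone carbonyl carbon, bonded to O6 as the ring oxygen. C1 is a ring carbon carrying the trifluoromethyl group and a hydrogen, and the drawing gives it a defined configuration. C2 is the ring carbon with the exocyclic double bond, whose other carbon carries the methoxy group, and the drawing fixes the geometry of that double bond.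

A reaction energy here is the product side's energy less the reactant side's, taken between the separate, relaxed molecules of the two sides; the geometries, the harmonic frequencies and the energies all come from one level, B3LYP-D3(BJ)/def2-SVP in the gas phase; throughout this class two molecules become one. In electronic energy the reaction energy is -37.4 kcal/mol, with zero-point energy -33.0 kcal/mol: this step's correction comes to +4.4 kcal/mol. Zero-point energy is what vibrations hold even at absolute zero; where two molecules join, part of their translation and rotation turns into new vibrations, which add to the product side's zero-point energy. Over all 22,029 computed steps in which two molecules become one, whatever their class, none larger than 28 non-hydrogen atoms, the middle one of the corrections is +4.5 kcal/mol; four in five stay between +3.4 kcal/mol and +5.6 kcal/mol; for a similar step of a class not counted here: add 4.5 kcal/mol to its electronic reaction energy; margin 1.1 kcal/mol. That margin comes from the classes counted, most of them cycloadditions, and holds less often outside them. Within the class, over 134 counted steps, the correction has its median at +4.1 kcal/mol; +3.8 kcal/mol to +4.7 kcal/mol holds four of five; the step told here stands inside that range. The reaction energy with zero-point energy of a further step of this class is estimated by its electronic reaction energy plus 4.1 kcal/mol, the margin being 0.6 kcal/mol (how far that range reaches from its median); it is the correction's spread that the margin measures: how accurate the reaction energy is at this level is another matter. On this step, by the count of molecules alone, -37.4 kcal/mol plus 4.5 kcal/mol gives -32.9 kcal/mol, 0.1 kcal/mol from the computed -33.0 kcal/mol: inside the count's margin of 1.1 kcal/mol. With the class known, -37.4 kcal/mol plus 4.1 kcal/mol comes to -33.3 kcal/mol, which leaves 0.3 kcal/mol to the computed -33.0 kcal/mol, inside the class's margin of 0.6 kcal/mol; the nearer estimate is the coarser one.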